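How close can a forecast from the bare structures come to this reaction's barrier and transition state?

Start with what the forecaster had. It saw no number of the calculation. It did see the structures, the bonds that change, the level and the medium. The reaction as drawn runs `Cl[C:9]#[N+:2][N-:3]c1ccccc1.COC(=O)C[C:8]#[CH:7]>>COC(=O)C[c:8]1[n:3](-c2ccccc2)[n:2][c:9](Cl)[cH:7]1`. As drawn, from left to right, this step is a 1,3-dipolar cycloaddition of a nitrile imine to an alkyne. Partner A is `Cl[C:9]#[N+:2][N-:3]c1ccccc1`, which bears N2, N3 and C9, and partner B is `[CH:7]#[C:8]CC(=O)OC`, which bears C7 and C8.

Read the drawing slowly. In partner A the chlorine stands on C9, C9 is triple-bonded to N2, and N3 carries the phenyl group. Partner B ends in C7, the alkyne carbon with the hydrogen, while C8 carries a methylene that leads to the methyl ester. Two bonds form, C9-C7 and N3-C8, and a five-membered ring closes. The chlorine stays on C9 and the phenyl group stays on N3.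

Now the reasoning from those structures. The forecaster reasoned that the alkyne would be essentially unactivated, since the methylene would keep the ester out of conjugation with the triple bond. It reasoned that C7 would be the more electron-rich alkyne carbon and that C9 would be the more strongly bonding end of the dipole. The forecaster expected the phenyl group to make the N3 end lag. The forecaster thought that C9-C7 should run ahead of N3-C8 at the transition state, so the nitrogen-carbon contact should be the longer of the two. The forecaster reasoned that the distortion needed to bend the dipole would dominate the barrier. It expected an early transition state with both forming bonds long, and it guessed a figure for the barrier and for each length.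

Now the calculation. Energies are given in electronic energy at ωB97M-V/def2-TZVP//B3LYP-D3(BJ)/def2-SVP in the gas phase and a barrier is counted from the separated molecules, unless something else is named. The path has a single stage. The climb comes next, with a barrier of 8.5 kcal/mol at ωB97M-V/def2-TZVP//B3LYP-D3(BJ)/def2-SVP in the gas phase, in electronic energy, above the complex of the two partners. The second starting point brings a barrier of 1.6 kcal/mol at ωB97M-V/def2-TZVP//B3LYP-D3(BJ)/def2-SVP in the gas phase, in electronic energy, above the separated molecules. The blind forecast of 12.0 kcal/mol for the barrier in electronic energy above the separated molecules at ωB97M-V/def2-TZVP//B3LYP-D3(BJ)/def2-SVP in the gas phase came out 10.4 kcal/mol too high.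

What does it cost the partners to reach the saddle point? The electronic distortion energy of partner A at B3LYP-D3(BJ)/def2-SVP in the gas phase, 6.9 kcal/mol, is larger than that of partner B, 3.7 kcal/mol. Against that cost stands an electronic interaction energy of -13.8 kcal/mol between the two distorted partners at the transition state at B3LYP-D3(BJ)/def2-SVP in the gas phase. On the orbital side, the gap from the HOMO of partner A to the LUMO of partner B at B3LYP-D3(BJ)/def2-SVP, 6.1 eV, is larger than the gap from the HOMO of partner B to the LUMO of partner A at B3LYP-D3(BJ)/def2-SVP, 4.9 eV. The whole step has a reaction energy of -118.3 kcal/mol at ωB97M-V/def2-TZVP//B3LYP-D3(BJ)/def2-SVP in the gas phase, in electronic energy, between the separate, relaxed molecules of the two sides.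

Then the geometry. For the carbon-carbon contact, the optimised structure has a C9-C7 distance of 2.29 Å at the transition state; the forecast of 2.20 Å for C9-C7 came out 0.09 Å too short, which counts as a hit. Across the other gap stands an N3-C8 distance of 2.67 Å, and the forecast of 2.52 Å for N3-C8 came out 0.15 Å too short, which counts as a hit. The finished ring then carries a C9-C7 distance of 1.42 Å at the product end of the path and an N3-C8 distance of 1.38 Å.

How far have the bonds come at the saddle point? The bond orders are of Wiberg's kind, in the IAO basis and the charges are IAO charges, at B3LYP-D3(BJ)/def2-SVP. Inside the partners the computed structure has an N2-N3 bond order of 1.43 at the transition state, a C9-N2 bond order of 1.99 and a C7-C8 bond order of 2.66. The two new contacts carry a C9-C7 bond order of 0.21 and an N3-C8 bond order of 0.12. In terms of progress, C9-C7 stands at 16% of its change in bond order, and N3-C8 stands at 9% of its change in bond order. The two forming bonds have made 13% of their change in bond order on average. The blind forecast that the transition state would be early holds: the transition state is early.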